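Question: for the step `N#C[C@H:6]1[C@H]2CC[N:1]21>>N#C[C-:6]1[C@H]2CC[NH+:1]21`, how high is the barrier, how long are the two changing bonds at the saddle point, and where along the path does the transition state lie?

The forecaster could see the two drawn structures, the list of bonds that change, the method and the medium. It could see no energy, no distance and no charge from the calculation. The reactant is `N#C[C@H:6]1[C@H]2CC[N:1]21`. In it C6 carries the cyano group and the hydrogen H6, and C6 is joined directly to the ring nitrogen N1, which belongs to both fused rings. In the product `N#C[C-:6]1[C@H]2CC[NH+:1]12` the hydrogen stands on N1, which now bears a formal positive charge, while C6 bears a formal negative charge. Two bonds are involved. C6-H6 breaks. N1-H6 forms. No ring bond is touched, and C6, N1 and H6 make up a ring of three atoms at the transition state.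

From these structures the forecaster reasoned that H6 would have to bridge two atoms that are themselves bonded to each other. It thought that such a bridge should allow only poor orbital overlap. It argued that the nitrogen of the fused rings could not easily turn its lone pair toward the hydrogen while the bond to carbon was still largely intact. The cyano group was expected to help by spreading the developing negative charge on C6. The forecaster assumed that the charge-separated product would lie high above the neutral reactant. On that assumption it expected a costly step, with a barrier that should stand only a little above the product. It also expected a late transition state, in which the bond from carbon to hydrogen would be clearly stretched and the bond from nitrogen to hydrogen would be close to complete.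

Now the calculation, geometry before energy. On the course of the path, the path has a single stage. The bond to be broken starts with a C6-H6 distance of 1.09 Å at the reactant end of the path, and the bond to be made ends with an N1-H6 distance of 1.02 Å at the product end of the path. Between these two ends, the saddle point shows N1-H6 at 1.19 Å and C6-H6 at 1.37 Å at the transition state.

How far each bond has changed needs a convention: charges are IAO charges and bond orders are Wiberg bond orders in the IAO basis, at B3LYP-D3(BJ)/def2-SVP. The calculation gives a bond order of 0.50 for N1-H6 at the transition state and a bond order of 0.37 for C6-H6. Expressed as progress, the two forming and breaking bonds have made 58% of their change in bond order on average. The charges tell where the electrons go. The carbon begins with a charge of -0.08 e on C6 at the reactant end of the path and the hydrogen with a charge of 0.18 e on H6. At the saddle point the calculation finds a charge of -0.23 e on C6 at the transition state and a charge of 0.28 e on H6. For the nitrogen it gives a charge of -0.29 e on N1 at the reactant end of the path and then a charge of -0.25 e on N1 at the transition state.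

The energies also need their convention: barriers are counted from the minimum at the reactant end of the path; unless something else is named they are given in electronic energy, in the gas phase, at ωB97M-V/def2-TZVP//B3LYP-D3(BJ)/def2-SVP. For the hydrogen shift the calculation gives a barrier of 59.3 kcal/mol in electronic energy above the minimum at the reactant end of the path at ωB97M-V/def2-TZVP//B3LYP-D3(BJ)/def2-SVP in the gas phase. For the whole step it gives a reaction energy of 35.4 kcal/mol in electronic energy between the minima at the two ends of the path at ωB97M-V/def2-TZVP//B3LYP-D3(BJ)/def2-SVP in the gas phase. At this level the saddle point stands further above the product than the forecaster expected.

The guesses can now be taken one at a time. On the height of the climb, the blind forecast of 55.0 kcal/mol for the barrier in electronic energy above the minimum at the reactant end of the path at ωB97M-V/def2-TZVP//B3LYP-D3(BJ)/def2-SVP in the gas phase came out 4.3 kcal/mol too low. On the new bond to nitrogen, the blind forecast of 1.30 Å for N1-H6 at the transition state came out 0.11 Å too long, which counts as a hit. On the bond leaving carbon, the forecast of 1.40 Å for C6-H6 came out 0.03 Å too long, which counts as a hit. On the place of the saddle point along the path, the blind forecast that the transition state would be late does not hold: the saddle point is central.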